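The groups next to the metal open the reading of this step: `[Rh+2:2]<-1<-2<-3<-4(<-[c]5(C)[c-]1([c]4(C)[c]2([c]53C)C)C)([O:6]C(=[O:3])C(C)(C)C)<-[n:1]1c(C)cc(nc1-c1[cH:4]cccn1)COc1ccccc1>>[Rh+2:2]<-1<-2<-3<-4<-5([c:4]6c(-c7nc(cc(C)[n:1]57)COc5ccccc5)nccc6)(<-[O:6]=C([OH:3])C(C)(C)C)<-[c]5([c]1([c]4([c]3(C)[c-]25C)C)C)C`. An arrow in the drawing marks a ligand atom that lends electrons to the metal, and neighbouring carbons with arrows are held side-on as one unit. The ligands of Rh2 at the start include pentamethylcyclopentadienyl and pivalate. The pivalate reaches Rh2 through O6, and the pyrimidine nitrogen N1 sits on Rh2 as well. The pyridine ring on the carbon beside N1 carries C4 and its hydrogen H4. At the start C4 is within reach of Rh2, a contact that is not drawn. In kind, the step is a metalation of an aromatic carbon by rhodium, with the proton passed to a bound carboxylate. As drawn, Rh2-C4 and H4-O3 form, and C4-H4 breaks. The origin of both energies and geometries is a neural network potential named OrbMol v2. The start is the form with one carboxylate arm free, and the cost of getting there from the chelate is left out. This is a single step of the cycle, from a complex treated as already formed.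

Given the drawing, the kind of step and a note on the starting form, and no number, the forecaster took the metal for a cationic half-sandwich centre under a strongly donating ring, with the free oxygen O3 as a strong internal base. It reasoned that C4 already touched Rh2, leaving the substrate preorganised, and that the main remaining costs lay in rotating the link between the rings towards planarity and bending the bond from C4 to H4 towards O3. It judged the pyridine ring electron-poor, which made H4 fairly acidic, and counted the pivalate a good base in the gas phase. Against this it set the methyl group next to N1, which it thought pressed on the ring ligand as the metallacycle closed and added some cost, and it settled on a moderate barrier. For the product it weighed a strong new metal-carbon bond and a chelate against the loss of a bound anion in exchange for an aryl ligand and the weaker donation of the acid held through O6, and it looked for a slightly downhill step. It pictured the saddle point as a concerted transfer with the metal-carbon bond nearly formed and H4 roughly shared between C4 and O3.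

The calculation gives the geometry first. In the reactant form Rh2-C4 is 2.65 Å, at the saddle point 2.22 Å, in the product form 2.03 Å. For Rh2-C4 at the transition state the forecast was 2.23 Å, 0.01 Å too long. C4-H4 moves from 1.09 Å in the reactant form to 1.32 Å at the saddle. For C4-H4 at the saddle the guess came to 1.33 Å, 0.01 Å too long. H4-O3 is 1.33 Å at the transition state and 0.98 Å in the product form. The angle C4-H4-O3 is 165° in the transition structure. At the saddle point Rh2-O6 is 2.10 Å; it is 2.04 Å in the reactant form and 2.17 Å in the product form. Rh2-N1 goes from 2.13 Å in the reactant form to 2.13 Å at the saddle and to 2.12 Å in the product form. The angle O6-Rh2-C4 measures 101° at the transition state. The angle N1-Rh2-C4 goes from 77° at the saddle point to 78° in the product form.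

OrbMol v2 approximates ωB97M-V/def2-TZVPD, and a small network taught at that level on like steps corrected its electronic energies. The system is a cation with one charge, computed without a counterion. The measure is gas-phase electronic energy, from the starting minimum. The step climbs over a barrier that comes to 6.8 kcal/mol. One starting conformer underlies the barrier. For the barrier the forecast stood at 13.0 kcal/mol, 6.2 kcal/mol too high. The end lies 9.4 kcal/mol below the start. On the end minus the start the forecaster gave -2.0 kcal/mol, which is 7.4 kcal/mol too high. The end then faces an activation barrier of 16.2 kcal/mol for the way back. The electronic energies hold no zero-point energy, and a hydrogen moves in this step.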